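Which bonds change, and in what sequence, when `[CH2:11]=[CH:3][CH2:8][O:1][c:9]1cc[cH:7][c:10](C(=O)OCC)[cH:6]1` goes over to `C=CC[C@@H]1C(=O)C=CC=C1C(=O)OCC`?

The reactant is a benzene ring with two groups on it. C9 bears O1, and O1 carries the allyl chain: C8 is the methylene on oxygen, C3 the middle carbon, and C11 the terminal methylene of the double bond. C10 bears the ethyl ester group. C6 is the ring carbon between C9 and C10 and holds one hydrogen, and C7 is the ring carbon on the other side of C10.

In the product, C6 holds the allyl chain through C11 and keeps its hydrogen, and O1 has left the chain. C6-C11 forms and O1-C8 breaks. C9-O1 rises to a double bond, the carbonyl group of a ketone. In the chain, C8-C3 rises to a double bond and C3-C11 drops to a single bond. In the ring, C6-C9 and C10-C6 drop to single bonds and C7-C10 rises to a double bond, so the ester group now sits on a double bond. The optimised transition state has a ring of six of the labelled atoms, in a boat shape, and a bond that changes lies outside that ring.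

Two questions are open. Where on the path does the transition state lie? Do O1-C8 and C6-C11 change together or one after the other?

In what comes, energies are given in electronic energy at B3LYP-D3(BJ)/def2-SVP in the gas phase, unless something else is named, and a barrier is counted from the minimum at the reactant end of the path. Further, the charges are IAO charges and the bond orders are of Wiberg's kind, in the IAO basis.

The atoms O1, C8, C6 and C11 are the ones to watch on the reactant side: at 23% of the stretch of the path in which the bonds change the electronic energy at B3LYP-D3(BJ)/def2-SVP in the gas phase is 27.5 kcal/mol above the minimum at the reactant end of the path, with C6-C11 at 2.53 Å (bond order 0.08), O1-C8 at 1.80 Å (0.66).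

The next place to look is the top of the path. There, the transition state comes at 56% of the stretch of the path in which the bonds change, and judged by how far the bond changes have come, the transition state is central. The saddle point stands at a 36.5 kcal/mol barrier in electronic energy above the minimum at the reactant end of the path at B3LYP-D3(BJ)/def2-SVP in the gas phase, with a 43.7 kcal/mol barrier in electronic energy above the minimum at the reactant end of the path at ωB97M-V/def2-TZVP//B3LYP-D3(BJ)/def2-SVP in the gas phase beside it.

On the product side of the saddle point, the same two bonds are the ones to look at: at 77% of the stretch of the path in which the bonds change the electronic energy at B3LYP-D3(BJ)/def2-SVP in the gas phase is 32.8 kcal/mol above the minimum at the reactant end of the path, with C6-C11 at 1.98 Å (bond order 0.63), O1-C8 at 2.38 Å (0.10).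

That leaves the sequence. Each of the two bonds has its own place on the path: O1-C8 is half changed at 38% of the stretch of the path in which the bonds change, and C6-C11 is half changed at 65% of that stretch. As for the whole reaction, the path runs in one stage, and along the path O1-C8 changes before C6-C11.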